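`C=[C:2]=[C:9]([C-:5]=[NH2+:4])[C:7](N)=O`

The forecaster thought first of an acyl shift: the carbamoyl group on C9 should hop to the neighbouring carbon C5. The drawn structures leave room for nothing else. The starting material is `C=[C:2]=[C:9]([C-:5]=[NH2+:4])[C:7](N)=O`, an allene whose end carbon C9 carries two groups, the carbamoyl carbon C7 and the carbon C5. As drawn, C5 bears a formal negative charge and its nitrogen N4 a formal positive one. The product is `C=[C:2]=[C:9]=[C:5]([C:7](N)=O)[NH2:4]`, in which no atom carries a formal charge. To get from one to the other, C7-C5 forms and C7-C9 breaks. The drawing also shows that C5-N4 drops to a single bond and that C5-C9 rises to a double bond. C7, C9 and C5 are the three atoms of the ring that the migrating group has to pass through.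

The forecaster reasoned that the anionic carbon would attack the carbonyl carbon next door. It reasoned that the carbonyl oxygen and the amino group should take up electron density while the new bond grows. The forecaster held that the carbonyl carbon is electrophilic, so that carbamoyl groups should move easily to an adjacent carbanion. It pictured the saddle point as something like a tetrahedral carbonyl adduct, and on that ground it expected an easy climb. The forecaster also argued that the step should release a good deal of energy, since the two formal charges would cancel and a conjugated cumulene would result. From that release, and from a reactant it judged to be already poised for attack, the forecaster concluded that the transition state would come early. The old bond was expected to be stretched only slightly beyond a normal single bond, and the new bond was expected to be still long.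

Now to what the calculation gives, geometry to begin with. The bond that has to go starts from a C7-C9 distance of 1.52 Å at the reactant end of the path, and the bond that has to be made ends at a C7-C5 distance of 1.51 Å at the product end of the path. At the three-membered saddle point the calculation gives 1.95 Å for C7-C5 and 1.85 Å for C7-C9 at the transition state. According to the calculation, the path runs in one stage.

How far along are the bonds at that point? A word on definitions is needed here: charges are IAO charges and bond orders are Wiberg bond orders in the IAO basis, at B3LYP-D3(BJ)/def2-SVP. The calculation gives a bond order of 0.38 for C7-C5 at the transition state and a bond order of 0.45 for C7-C9. Averaged over the pair, the two forming and breaking bonds have made 46% of their change in bond order on average. The calculation puts a charge of -0.17 e on C5 at the reactant end of the path and a charge of 0.43 e on C7. At the saddle point it finds a charge of -0.09 e on C5 at the transition state and a charge of 0.46 e on C7.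

That leaves the energies, and the convention for them comes before any value: unless something else is named, an energy here is an electronic energy at ωB97M-V/def2-TZVP on geometries from B3LYP-D3(BJ)/def2-SVP in the gas phase, and a barrier is counted from the minimum at the reactant end of the path. For the migration the calculation gives a 44.4 kcal/mol barrier in electronic energy above the minimum at the reactant end of the path at ωB97M-V/def2-TZVP//B3LYP-D3(BJ)/def2-SVP in the gas phase. From end to end it gives a reaction energy of -15.3 kcal/mol in electronic energy between the minima at the two ends of the path at ωB97M-V/def2-TZVP//B3LYP-D3(BJ)/def2-SVP in the gas phase.

The guesses can now be taken one at a time. On the new bond, the blind forecast of 2.05 Å for C7-C5 at the transition state came out 0.10 Å too long, which counts as a hit. On the old bond, the forecast of 1.80 Å for C7-C9 came out 0.05 Å too short, which counts as a hit. On the place of the saddle point along the path, the blind forecast that the transition state would be early does not hold: the transition state is central. On the height of the climb, the blind forecast of 10.0 kcal/mol for the barrier in electronic energy above the minimum at the reactant end of the path at ωB97M-V/def2-TZVP//B3LYP-D3(BJ)/def2-SVP in the gas phase came out 34.4 kcal/mol too low.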